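In `FC(F)[C:6]#[N+:2][S-:7].N#CC[N:5]=[CH2:8]>>N#CC[N:5]1[C:6](C(F)F)=[N:2][S:7][CH2:8]1` the bonds to be made are C6-N5 and S7-C8. As drawn, from left to right, this step is a 1,3-dipolar cycloaddition of a nitrile sulfide to an imine. The nitrile sulfide `FC(F)[C:6]#[N+:2][S-:7]` offers three reacting atoms in a row: C6 carries a difluoromethyl group and is triply bonded to N2, N2 bears the formal positive charge, and S7, at the other end of N2, bears the formal negative charge. The imine `[CH2:8]=[N:5]CC#N` has a double bond between N5 and its methylene end, C8, and N5 also carries a cyanomethyl group. The product `N#CC[N:5]1[CH2:8][S:7][N:2]=[C:6]1C(F)F` is a neutral five-membered ring made up of N5, C6, N2, S7 and C8. No pair of atoms comes fully apart in the drawing; the change lies in the multiple bonds. N5-C8 drops to a single bond. C6-N2, a triple bond on the left side, is a double bond on the right side. In the ring, N5 has three single bonds, to C6, to C8 and to the carbon of the cyanomethyl group. S7 has two single bonds, to N2 and to C8, and C8 remains a methylene carbon with two hydrogens. The formal charges of the nitrile sulfide are gone from the product. All energies are electronic energies in the gas phase; both levels are run on one set of geometries, from B3LYP-D3(BJ)/def2-SVP; a reaction energy is the difference between the separate, relaxed molecules of the two sides. From B3LYP-D3(BJ)/def2-SVP to B3LYP-D3(BJ)/def2-TZVP this step's reaction energy goes from -50.4 kcal/mol to -44.7 kcal/mol: a shift of +5.7 kcal/mol. Over 69 counted steps of this class, shifts run from +3.6 kcal/mol to +6.6 kcal/mol in eight cases of ten, with a median of +5.1 kcal/mol; this step is among those counted and lies inside that span. On a further step of the class, the reaction energy at B3LYP-D3(BJ)/def2-TZVP is estimated as the one at B3LYP-D3(BJ)/def2-SVP plus 5.1 kcal/mol, allowing 1.5 kcal/mol, as far as that span reaches from the median; such a margin covers the move from one level to the other and says nothing of the error left at the second. On this step: -50.4 kcal/mol plus 5.1 kcal/mol gives -45.3 kcal/mol; the value computed at B3LYP-D3(BJ)/def2-TZVP is -44.7 kcal/mol; the difference, 0.6 kcal/mol, is inside the margin. On the same geometries the more reliable ωB97M-V/def2-TZVP gives this step a reaction energy of -55.4 kcal/mol.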